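Begin with `N(S(=O)(C)=O)C(=O)C[CH2:6][c:1]1cn([n:4][c:5]1-[c:3]1[c:8](Cl)ccc[cH:7]1)-c1ccc(cc1)Cl`, case A. Put your finger on the methyl group and walk along the chain: sulfonyl sulfur, a nitrogen, a carbonyl carbon, then a pair of methylene carbons, and you arrive at C1 of a pyrazole ring. The nitrogen beside N4 carries a chlorophenyl group, and C5, the neighbour of C1, is bonded to C3 of a chlorinated benzene ring. That bond, C5-C3, is your moving part.

Now turn to `[n:11]1nn[c:15]([n:10]1-[c:14]1[cH:13]ccc([c:12]1Cl)Cl)[CH2:9]c1cnccc1`, case B. Start this time at the pyridine ring, step through its methylene carbon to C15 of a tetrazole ring, and cross to N10, which is bonded to C14 of a dichlorophenyl ring. Your moving part here is N10-C14.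

What happens at these bonds? In each the step is a rotation around the bond that joins two aromatic rings, through the plane. Where do your numbers come from? Both geometries and energies were taken from the neural network potential OrbMol v2.

What is alike at the moving part? Each axis joins a nitrogen-bearing five-membered ring to a chlorinated benzene ring, and the same kinds of neighbours flank it. What differs? Case A has a ring carbon, C5, at the axis, and case B has a ring nitrogen, N10; a pyrazole stands against a tetrazole, and case B has a second chlorine on the carbon beyond C12.

Take case A first. Of the four atoms beside the axis of case A, C8 bears a chlorine, C7 bears a hydrogen, C1 bears a methylene carbon and N4 is bare. Going through the plane brings C1 of case A past C7 and N4 past C8. In the first minimum the angle between the two ring planes of case A is about 80°, at the transition state 5°, in the second minimum about 65°. On the edge where C1 of case A faces C7, the closest contact at the saddle point is H6···H7 at 1.94 Å. Counting starts at the starting minimum, in gas-phase electronic energy. Here you read off a barrier of 6.3 kcal/mol for case A. A single starting conformer stands behind each barrier. End minus start of case A comes to 0.2 kcal/mol, and the two count as level. The potential stands in for ωB97M-V/def2-TZVPD.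

Now make the same tour of case B. Next to the axis of case B, C12 bears a chlorine, C13 bears a hydrogen, C15 bears a methylene carbon and N11 is bare. At the transition state C15 of case B faces C13 and N11 faces C12. The twist about N10-C14 of case B is about 70° in the first minimum, 0° in the transition structure and about 75° in the second minimum. At the transition state, where C15 of case B meets C13, H9···H13 is down to 1.97 Å. This passage gives you a barrier of 13.8 kcal/mol for case B. End minus start of case B is 0.3 kcal/mol, too little to call one the lower.

Which of the two costs you the greater climb? Case B has the higher barrier, 7.5 kcal/mol above that of case A. Now look away from the axis, to the sulfonyl chain and chlorophenyl group of case A and the pyridine ring of case B. These molecules differ in more than the groups next to the axis. How far did the search go? Each molecule has a single located transition state here, and others may exist.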